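`CCOC/[C:9]([CH2:3]OCC)=[O+:8]/[O-:4]>>CCOC/[C:9](=[CH:3]/OCC)[O:8][OH:4]`

`CC(=O)OCC/[C:9]([CH2:3]COC(C)=O)=[O+:8]/[O-:4]>>CC(=O)OCC/[C:9](=[CH:3]/COC(C)=O)[O:8][OH:4]`

Read from left to right, both reactions drawn here are of one class: each is a 1,4-shift of a hydrogen from the syn alkyl group of a carbonyl oxide to its end oxygen.

What stays the same in both reactions is the working end: a carbonyl oxide unit, with C9 double-bonded to O8 and O8 bonded to O4, where O8 carries the formal plus charge and O4 the formal minus charge. Each starting molecule is symmetrical as drawn, with two identical arms on C9. The arm through C3 is the one that reacts: C3 is a methylene carbon attached to C9, and H3 is one of its two hydrogens. The same bookkeeping covers the ethoxy member and the acetoxymethyl member. The H3-O4 bond forms and the H3-C3 bond breaks, and the hydrogen passes from carbon to the end oxygen. C3-C9 rises to a double bond. C9-O8 drops to a single bond. The one change from member to member is the group on C3, along with its twin on the other arm. In the ethoxy member it is an ethoxy group, joined to C3 through its oxygen; in the acetoxymethyl member it is an acetoxymethyl group, joined to C3 through its methylene carbon. Either way the group sits directly on C3, the atom that loses H3, and next to C9. The second arm on C9 takes no part in the bond changes and carries the same group on its own methylene. Each product is an uncharged hydroperoxide, with the chain of O8, O4 and H3 on C9 and the group still on C3.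

The energies at both levels rest on the geometries optimised at B3LYP-D3(BJ)/def2-SVP; which barrier is the lower is said only for gaps over 1.0 kcal/mol; electronic energy and the gas phase apply to every barrier here; for either member a barrier is the height above the reactant at its lowest located minimum. At B3LYP-D3(BJ)/def2-SVP the calculation gives 24.1 kcal/mol for the ethoxy member and 17.3 kcal/mol for the acetoxymethyl member; between the two lies a gap of 6.8 kcal/mol, the acetoxymethyl member being the lower. At ωB97M-V/def2-TZVP the barrier is 26.0 kcal/mol for the ethoxy member and 16.8 kcal/mol for the acetoxymethyl member: the two lie 9.2 kcal/mol apart, and the acetoxymethyl member has the lower barrier. The barriers move by +1.9 kcal/mol for the ethoxy member and by -0.5 kcal/mol for the acetoxymethyl member between B3LYP-D3(BJ)/def2-SVP and ωB97M-V/def2-TZVP; the gap between the two, counted as the acetoxymethyl member's barrier less the ethoxy member's, changes from -6.8 kcal/mol to -9.2 kcal/mol, by 2.4 kcal/mol. Across 82 counted pairs of 38 reactions in this class, a gap moves by 0.7 kcal/mol in the median where a barrier moves by 0.4 kcal/mol (sizes alone), and by 1.2 kcal/mol or less in eight pairs of ten; among the 54 pairs with a called gap at B3LYP-D3(BJ)/def2-SVP the order is the same at ωB97M-V/def2-TZVP for 50, the other way round for none and too close to call for 4; the count takes in this pair too. If a further pair of this class is in question, what the gap is at B3LYP-D3(BJ)/def2-SVP serves as the estimate at ωB97M-V/def2-TZVP, and eight of ten stay within 1.2 kcal/mol of that; a single barrier moves no further here than a gap: 0.4 kcal/mol in the median against 0.7 kcal/mol; none of these numbers says how accurate either level is. With 2.4 kcal/mol, the move of this pair's gap lies beyond the allowance of 1.2 kcal/mol; the order of the two holds, with the acetoxymethyl member the lower at B3LYP-D3(BJ)/def2-SVP as at ωB97M-V/def2-TZVP.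

How often such an estimate holds was counted on some computed cases of the class; for further cases it may hold less often.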